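`CO[C:1](=[O:2])[CH-:3][N+:6]#[C:9]c1cccc(C#N)c1`

Which bonds have to be made and broken here, and where does C9-O2 stand among them? Take the step as drawn: `CO[C:1](=[O:2])[CH-:3][N+:6]#[C:9]c1cccc(C#N)c1>>CO[c:1]1[o:2][c:9](-c2cccc(C#N)c2)[n:6][cH:3]1`. The step drawn here, read from left to right, is a ring closure of a C-acyl nitrile ylide to an oxazole.

What do you have on the left? You have one molecule, `CO[C:1](=[O:2])[CH-:3][N+:6]#[C:9]c1cccc(C#N)c1`, and it carries formal charges. Its ester group has the carbonyl carbon C1, double-bonded to O2. Next to C1 stands C3, a carbon with one hydrogen and a formal minus charge. C3 is joined to N6, which has a formal plus charge and a triple bond to C9.

What do you have on the right? You again have one molecule, `COc1cnc(-c2cccc(C#N)c2)o1`, now without formal charges, and it has the same atoms as the reactant. It holds a five-membered ring of three carbons, one nitrogen and one oxygen.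

Now the bonds. C9-O2 forms, and this new bond closes the ring. Is any bond lost outright? None is; the other changes are changes of order. Write the ring with localised bonds and you can read them off. C1-O2 drops to a single bond. C3-C1 rises to a double bond. C9-N6 goes from a triple bond to a double bond.

And what sits on the reacting atoms? C1 bears a methoxy group. C9 bears a phenyl ring, and that ring has a cyano group in the meta position.

Everything here is at B3LYP-D3(BJ)/def2-SVP in the gas phase, the geometries and harmonic frequencies too; the two reaction energies told here are taken between the reactant and the product, each at its lowest located minimum, as the product side's energy less the reactant side's; throughout this class one molecule becomes another; 298.15 K, every species an ideal gas at 1 atm; the entropy term means minus the temperature times the entropy of the product side less that of the reactant side, so lost entropy shows as a plus. This step's reaction energy is -25.4 kcal/mol in electronic energy and -21.3 kcal/mol in free energy: a correction of +4.1 kcal/mol. This correction is made of +1.2 kcal/mol in zero-point energy and thermal enthalpy and +2.9 kcal/mol in the entropy term. For the 17,607 computed steps of whatever class in which one molecule becomes another, the largest with 26 non-hydrogen atoms, the corrections centre on a median of +0.1 kcal/mol, with four in five between -1.6 kcal/mol and +3.1 kcal/mol; for a step whose class is not counted, that gives the rule by the count of molecules: the electronic reaction energy as it stands, margin 3.0 kcal/mol. Narrowed to this class (54 counted steps) the median correction is +4.0 kcal/mol and four in five fall between +2.9 kcal/mol and +4.7 kcal/mol; the step told here stands inside that range. Knowing the class sharpens the estimate: add 4.0 kcal/mol to the electronic reaction energy of a further step to reach the one in free energy, margin 1.1 kcal/mol, that range's farthest reach from its median, which covers at least four in five of the counted steps; both margins are on the correction between the two kinds of energy, neither on the level's own error. On this step the rule by the count of molecules adds nothing: -25.4 kcal/mol against -21.3 kcal/mol computed, 4.1 kcal/mol apart, outside the count's margin of 3.0 kcal/mol. Worked with the class's median, -25.4 kcal/mol plus 4.0 kcal/mol comes to -21.4 kcal/mol, which lies 0.1 kcal/mol from the computed -21.3 kcal/mol, inside the class's margin of 1.1 kcal/mol; here the class's rule comes nearer. B3LYP-D3(BJ)/def2-SVP puts this step's electronic reaction energy too high: on the same geometries ωB97M-V/def2-TZVP gives -32.6 kcal/mol.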